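One bond has to be made and one has to be broken in `C1CCC([C@@H:9]([C:2]#[CH:5])[O:8][CH:7]=[CH2:6])C1>>C1CCC([CH:9]=[C:2]=[CH:5][CH2:6][CH:7]=[O:8])C1`. C6-C5 forms. O8-C9 breaks. The step drawn here, read from left to right, is a propargyl Claisen-type [3,3]-sigmatropic rearrangement to an allene.

Read the starting material the way you read a substrate on a route plan. C9 is a stereocentre, drawn with a defined configuration, and it carries four things: one hydrogen, a cyclopentane ring, the oxygen O8 and the alkyne carbon C2. The ring is a plain five-membered carbocycle with no substituents, joined to C9 through one ring carbon, and none of its bonds is among those that change. The alkyne is terminal: C2 bears no hydrogen and is triply bonded to C5, and C5 bears the one alkyne hydrogen. O8 is an ether oxygen between C9 and C7. On its other side is a vinyl group: C7 bears one hydrogen and is doubly bonded to C6, a methylene end with two hydrogens.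

The reacting atoms make up one chain, running from C6 through C7 and O8 to C9, then on through C2 to C5. The two end atoms of that chain, C6 and C5, are the pair that get joined. At the saddle point these six atoms form a ring.

Four other bonds change in the same step. C7-O8 rises to a double bond and C9-C2 rises to a double bond, while C6-C7 drops to a single bond and C2-C5 drops from a triple to a double bond.

The product `[O:8]=[CH:7][CH2:6][CH:5]=[C:2]=[CH:9]C1CCCC1` is drawn with no stereocentre and holds two new groups in one open chain: an aldehyde, with O8 doubly bonded to C7, and an allene across C9, C2 and C5. C6 is now a methylene linking C5 to C7, and C9 bears its hydrogen and the cyclopentane ring.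

Geometries from B3LYP-D3(BJ)/def2-SVP; on them electronic energies in the gas phase, barriers from the reactant at its lowest located minimum. The barrier of this step: 32.8 kcal/mol at M06-2X/def2-TZVP; 31.7 kcal/mol at ωB97M-V/def2-TZVP; the move, -1.1 kcal/mol. The 112 steps of its class computed alike show -1.2 kcal/mol in the median for that change, eight of ten between -1.8 kcal/mol and -0.9 kcal/mol: this step lies inside that span. In eight of ten or more of these steps the class's median, added to the barrier at M06-2X/def2-TZVP, gave the barrier at ωB97M-V/def2-TZVP to within 0.6 kcal/mol: on a next step of the class computed alike allow for that much. This step's own sum, 31.6 kcal/mol, misses its barrier at ωB97M-V/def2-TZVP by 0.1 kcal/mol: within the allowance; with nothing added the two barriers lie 1.1 kcal/mol apart; this step is one of the 112 steps counted.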